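Start with the drawing: `[CH2:5]=[NH+:7][CH2-:2].C[N:8](C)/[CH:3]=[CH:1]/C=O>>C[N:8](C)[C@@H:3]1[CH2:5][NH:7][CH2:2][C@H:1]1C=O`. On the one molecule, C3 carries a dimethylamino group through N8, and its neighbour C1 carries a formyl group. On the other molecule, N7 stands between the two carbons C2 and C5; it bears a hydrogen and the positive charge, is drawn double to C5, and has the negative charge on C2 beside it.

As drawn, from left to right, this step is a 1,3-dipolar cycloaddition of an azomethine ylide to an alkene.

Partner A is `[CH2:5]=[NH+:7][CH2-:2]`, which bears C2, C5 and N7, and partner B is `C[N:8](C)/[CH:3]=[CH:1]/C=O`, which bears C1, C3 and N8.

Which bonds have to change, as you read the two sides? Two bonds form, C5-C3 and C2-C1, and the product is drawn with a ring of five atoms. C5-N7 drops to a single bond, and C3-C1 drops to a single bond. The dimethylamino group stays on C3, and the formyl group stays on C1.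

What might one expect from these groups? The forecaster reasoned that the dimethylamino group would push electron density through the alkene toward the carbonyl. It reasoned that C1 would take on enolate-like character and C3 iminium-like character. The forecaster expected this push to blunt the pull of the aldehyde, so the dipole should react more slowly than with a bare enal. The forecaster still expected a very reactive ylide to cross a barrier standing above the separated molecules. The forecaster reasoned that the dipole should attack where the alkene would be poorest in electrons. It expected C5-C3 to lead and to be the shorter bond at the transition state, while C2-C1 should lag at the carbon beside the aldehyde.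

Now go to the saddle point itself. The transition state in this calculation is endo, with the formyl group s-cis to the C3-C1 double bond. How long are the two new bonds there? The optimised structure has C5-C3 at 2.20 Å and C2-C1 at 2.72 Å at the transition state.

The forecast of 2.15 Å for C5-C3 turned out 0.05 Å too short, which counts as a hit. The forecast of 2.40 Å for C2-C1 turned out 0.32 Å too short.

The charges are IAO charges and the bond orders are of Wiberg's kind, in the IAO basis, at B3LYP-D3(BJ)/def2-SVP.

How far has each new bond come? The calculation finds C5-C3 with a bond order of 0.38 at the transition state and C2-C1 with a bond order of 0.14. And the two bonds that you saw drawn double? The saddle point has C5-N7 with a bond order of 1.26 and C3-C1 with a bond order of 1.35. Put as progress, C5-C3 stands at 40% of its change in bond order, and C2-C1 stands at 15% of its change in bond order.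

The blind forecast that C5-C3 would be further along than C2-C1 at the transition state holds: at the transition state, C2-C1 is less advanced than C5-C3.

What about the sequence along the path? Along the path C5-C3 changes before C2-C1. Where on the path does this point lie? The transition state is early. And how many stages are there? The path runs in one stage. Look also at the motion across the saddle point: you find a single imaginary frequency of 254i cm-1, and of the stretching of the two forming bonds in the imaginary mode, C5-C3 makes up 79%.

Which partner gives electrons on the way up? Partner A has given up 0.24 e of charge at the transition state, and partner B has taken up 0.24 e of charge at the transition state. You can set the frontier orbitals beside that: the gap from the HOMO of partner A to the LUMO of partner B at B3LYP-D3(BJ)/def2-SVP, 3.5 eV, is smaller than the gap from the HOMO of partner B to the LUMO of partner A at B3LYP-D3(BJ)/def2-SVP, 5.9 eV.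

Now the energies. Here the level is ωB97M-V/def2-TZVP//B3LYP-D3(BJ)/def2-SVP in the gas phase, energies are told in electronic energy and a barrier is measured from the separated molecules, save where something else is named.

What does it cost to bend each partner into shape? The electronic distortion energy of partner B at B3LYP-D3(BJ)/def2-SVP in the gas phase, 10.3 kcal/mol, is larger than that of partner A, 8.4 kcal/mol. Against that cost stands an electronic interaction energy of -25.5 kcal/mol between the two distorted partners at the transition state at B3LYP-D3(BJ)/def2-SVP in the gas phase.

How high is the barrier, then? The calculation gives a -5.3 kcal/mol barrier above the separated molecules, in electronic energy at ωB97M-V/def2-TZVP//B3LYP-D3(BJ)/def2-SVP in the gas phase. Counted from the complex, the climb comes to a 7.1 kcal/mol barrier above the complex of the two partners, in electronic energy at ωB97M-V/def2-TZVP//B3LYP-D3(BJ)/def2-SVP in the gas phase.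

The separated molecules first bind to a complex that lies 12.4 kcal/mol below them; the saddle point lies above that complex and below the separated molecules: hence the minus sign.

The blind forecast of 12.0 kcal/mol for the barrier in electronic energy above the separated molecules at ωB97M-V/def2-TZVP//B3LYP-D3(BJ)/def2-SVP in the gas phase turned out 17.3 kcal/mol too high.

Where does the step end? The calculation arrives at a reaction energy that comes to -58.8 kcal/mol between the separate, relaxed molecules of the two sides, in electronic energy at ωB97M-V/def2-TZVP//B3LYP-D3(BJ)/def2-SVP in the gas phase.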